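Let us begin with what you can read off the drawing of `N[C:2]1=[C:1](O)C[C:6](=O)[C:4]1=O`. You see a ring of five carbons. C2 bears the amino group and is double-bonded to C1, which bears the hydroxyl group. Next to C1 comes a methylene carbon, then the ketone carbon C6, then a second ketone carbon, C4, which closes the ring back to C2. Two carbonyl groups stand side by side, and the amino-substituted alkene stands across from them.

Now look at the product, `N[C:2](=[C:4]=O)[C@:1]1(O)C[C:6]1=O`. What has happened to the ring? C4-C6 breaks, and C6-C1 forms. C6, the methylene carbon and C1 now make up a ring of three carbons, with the ketone still on C6 and the hydroxyl group still on C1. And C4? It stays attached to C2 alone and keeps its oxygen. C4-C2 rises to a double bond, while C1-C2 drops to a single bond. The amino group stays on C2 throughout.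

Which atoms take part at the saddle point? C1, C2, C4 and C6, and there the reacting atoms form a ring of four atoms. The saddle point and the minima on both sides of it were optimised at B3LYP-D3(BJ)/def2-SVP; each of the other levels is a single point on those geometries.

That leaves you with two questions. How high is the barrier at the level of the geometry? And what does each of the other levels give for this same saddle point?

A word on conventions before any energy: what follows is electronic energy at B3LYP-D3(BJ)/def2-SVP in the gas phase wherever nothing else is named, with each barrier counted from the minimum at the reactant end of the path.

As for the barriers, on the geometries optimised at B3LYP-D3(BJ)/def2-SVP, the saddle point's and those of the minima on both sides, the barrier in electronic energy above the minimum at the reactant end of the path in the gas phase comes to 81.6 kcal/mol at B3LYP-D3(BJ)/def2-SVP, 81.2 kcal/mol at B3LYP/def2-SVP and 84.0 kcal/mol at ωB97M-V/def2-TZVP.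

The reaction energies come next, in the same order of levels. For the geometry's own level the calculation finds a reaction energy in electronic energy between the minima at the two ends of the path at B3LYP-D3(BJ)/def2-SVP in the gas phase that comes to 64.4 kcal/mol. Leave out the dispersion term and you have a reaction energy in electronic energy between the minima at the two ends of the path at B3LYP/def2-SVP//B3LYP-D3(BJ)/def2-SVP in the gas phase that comes to 63.5 kcal/mol. The third level yields a reaction energy in electronic energy between the minima at the two ends of the path at ωB97M-V/def2-TZVP//B3LYP-D3(BJ)/def2-SVP in the gas phase that comes to 61.9 kcal/mol.

Now the shifts of the barrier against the geometry's own level. For the first of the two single-point levels, in electronic energy in the gas phase, the change from B3LYP-D3(BJ)/def2-SVP to B3LYP/def2-SVP//B3LYP-D3(BJ)/def2-SVP moves the barrier, counted from the minimum at the reactant end of the path, by 0.4 kcal/mol, which counts as about the same. For the other, in electronic energy in the gas phase, the change from B3LYP-D3(BJ)/def2-SVP to ωB97M-V/def2-TZVP//B3LYP-D3(BJ)/def2-SVP raises the barrier, counted from the minimum at the reactant end of the path, by 2.4 kcal/mol.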